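Look at `[H]/N=c1/c[n:7][cH:6]co1>>[NH-]C1=C[NH:7][C+:6]=CO1`. Two bonds change in it, and both end at one hydrogen atom, H6. C6-H6 breaks. N7-H6 forms. C6 and N7 are neighbours in the ring. H6 steps from one ring atom to the one next door, and the rest of the skeleton keeps its partners.

What is the molecule? It is a six-membered ring made of four carbon atoms, one nitrogen and one oxygen. One of the two ring carbons next to the oxygen carries an exocyclic imine group, a nitrogen doubly bonded to the ring and bearing one hydrogen. Walk round from that carbon and you pass a carbon with one hydrogen, then N7, then C6 with H6, then another carbon with one hydrogen, then the oxygen that completes the circle. At the end you have `[NH-]C1=C[NH:7][C+:6]=CO1`. The ring is still there with its six atoms. N7 now bears the former H6. C6 has no hydrogen and is drawn with a formal positive charge. The exocyclic nitrogen, now singly bonded to the ring, is drawn with a formal negative charge. The molecule carried no drawn charges at the start; at the end it carries two that cancel.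

Now look at `C=[C:1](C)[C:8](=O)O/[CH:3]=[CH:4]/N>>C=[C:1](C)[C@@H:4](N)[C@@H:3]1O[C:8]1=O`. Here four bonds are on the list. C8-C3 forms and C1-C4 forms. C8-C1 breaks. C3-C4 drops to a single bond. Every one of these four atoms is a carbon.

The starting molecule is an open-chain ester. Its acid side is the carbonyl carbon C8 joined to C1, and C1 is the inner carbon of an isopropenyl group: it holds a terminal methylene end by a double bond and a methyl group by a single one. Its alcohol side is a vinyl group: the ester oxygen is bonded to C3, C3 is doubly bonded to C4, and C4 carries an amino group. In the product the isopropenyl group has left C8 and is attached through C1 to C4, next to the amino group. C8 has taken C3 in exchange, and the ester oxygen was already bonded to both. A ring closes that was absent at the start. It has three atoms, two carbons and the ester oxygen, and one of those carbons keeps its carbonyl oxygen. C3 and C4 are both marked stereocentres now, each with one hydrogen. The four carbon atoms whose bonds change, C1, C8, C3 and C4, form a ring of four at the saddle point.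

Where are the two alike? Each is one molecule that rearranges into one isomer, each holds nitrogen and oxygen, and each ends with a ring. Where they part is plain from the drawings too. One starts cyclic and stays cyclic; the other starts open and closes a three-membered ring. One moves a single hydrogen between neighbours and ends with formal charges; the other moves a whole carbon group, keeps every hydrogen on its atom and ends neutral, with two stereocentres. You can count the bonds to hydrogen yourself. The ring compound has four: one on the imine nitrogen and one on each of three ring carbons. The ester has nine: two on the methylene end, three on the methyl group, one each on the two vinyl carbons and two on the amino nitrogen.

Reading the two lists of bonds side by side, one or more of the bonds that form or break in the first reaction end at a hydrogen atom, in the second reaction none does; both start from one molecule and end as one.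

Each barrier is counted from the minimum at the reactant end of the path; all stand at ωB97M-V/def2-TZVP on geometries from B3LYP-D3(BJ)/def2-SVP in the gas phase. Temperature 298.15 K; zero-point and thermal terms from a frequency calculation at B3LYP-D3(BJ)/def2-SVP. For the first reaction, in kcal/mol: 93.1 in electronic energy, 88.7 with zero-point energy, 88.9 as an enthalpy, 88.4 as a free energy (harmonic, 1 atm), 88.4 as a free energy (low modes after Grimme, 1 M). The second reaction's barrier in kcal/mol: electronic energy 89.7; with zero-point energy 87.7; enthalpy 87.0; free energy (harmonic, 1 atm) 89.6; free energy (low modes after Grimme, 1 M) 89.0. A move of the standard state from 1 atm to 1 M changes neither free-energy barrier: one species goes in and one saddle point comes out in each reaction. Apart from the standard state, the last step moves the first reaction's barrier by about 0.0 and the second's by about -0.7 kcal/mol: the low modes' treatment after Grimme.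

For the hydrogen that leaves carbon and lands on nitrogen, -4.4 kcal/mol is the first reaction's zero-point step; the 624 reactions from one molecule, where a hydrogen goes from carbon to nitrogen, have a median of -3.9, with the first tenth at -4.9 and the last at -3.1 kcal/mol: it lies between the two tenths. Turn to the ester and its four carbon atoms trading partners: among the 2,894 reactions from one molecule with no hydrogen among the atoms whose bonds form or break, whose changing bonds close a ring of four, the zero-point step has a median of -1.9 and its first and last tenth at -3.3 and -0.8 kcal/mol: the second reaction's, -2.0 kcal/mol, lies between these two tenths. With a hydrogen on the move in the ring compound and carbon atoms alone rebonding in the ester, adding zero-point energy moves the first reaction's barrier by -4.4 and the second reaction's by -2.0 kcal/mol: the first reaction's step is the lower by 2.4 kcal/mol. Count the bonds to hydrogen off the drawings, four and nine, and you find that the first reaction has four modes above 2,500 cm-1 in the reactant and three at the saddle point; the second has nine and nine; in both the first count equals the number of bonds to hydrogen atoms. C6-H6 is the bond to hydrogen that breaks, and in the calculation the modes above 2,500 cm-1 move the first reaction's barrier by -4.5 and the second's by -0.4 kcal/mol: the first reaction's part is the lower by 4.1 kcal/mol; all other modes together move the first's by +0.1 and the second's by -1.6 kcal/mol. Across pairs of one hydrogen shift and one carbon-skeleton rearrangement, the zero-point step is the lower where a hydrogen is among the atoms whose bonds form or break, as in 79 of 100 pairs of this kind. The modes above 2,500 cm-1 are the stretches of the bonds to hydrogen; in the first reaction the one such bond that breaks has no stretch of that kind at the saddle point: it has become the motion over the barrier, which carries no zero-point energy: so the first reaction's barrier with zero-point energy falls. Place the ring compound's hydrogen shift beside the ester's rearrangement once again: the first reaction's barrier is the higher by 3.4 kcal/mol in electronic energy; in free energy (low modes after Grimme, 1 M) no more than 1.0 kcal/mol lies between the two.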